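How high is the barrier when a copper hydride meets an alkene that carries an amide? Here is the step to work through.

`[CuH:1]<-1(<-[CH:4](C(Nc2ccc(-c3nc4scc(n4c3)C(OCC)=O)cc2)=O)=[CH2:3]1)(<-[P](C)(C)C)<-[P:5](C)(C)C>>[Cu:1]([C@@H:4]([CH3:3])C(Nc1ccc(cc1)-c1cn2c(scc2C(=O)OCC)n1)=O)(<-[P:5](C)(C)C)<-[P](C)(C)C`

The step is an insertion of an alkene into a copper-hydrogen bond that leaves copper on the inner carbon. The ligands on Cu1 at the start include two trimethylphosphine ligands, and Cu1 also holds H1 and sits side-on on the alkene C4-C3. C4 carries the amide, whose nitrogen bears a benzene ring, and that ring bears a fused aromatic ring system with an ethyl ester on it. The atoms to watch are H1, C3 and C4, while the amide, the benzene ring and the ester are carried along unchanged. In the drawing C3-H1 forms while Cu1-H1 and Cu1-C3 break. In the end structure, C3 is a methyl group and C4 is a stereocentre holding Cu1, that methyl, the amide carbonyl and one hydrogen. Both geometries and energies rest on a neural network potential, OrbMol v2; OrbMol v2 imitates ωB97M-V/def2-TZVPD, and a small network trained at that level on similar steps corrected geometries and energies alike.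

Which way round does the addition run? The direction of addition was set by the drawing and not found by the calculation, and the direction with Cu1 on C3 is not part of this account. Does the hydride have another target in the molecule? Whether the hydride would take another group of the molecule first was not examined. What spin state applies? All three points were calculated as singlets.

Now the shape, point by point. At the start Cu1-H1 is 1.57 Å, at the saddle point 1.58 Å, and Cu1-C3 is 2.11 Å at the start, 2.08 Å at the saddle and 2.90 Å at the end. C3-H1 is 1.85 Å at the transition state and 1.09 Å at the end. C4-C3 measures 1.41 Å at the saddle, against 1.37 Å at the start and 1.52 Å at the end. At the end Cu1-C4 stands at 2.06 Å, and Cu1-P5 goes from 2.29 Å in the transition structure to 2.28 Å at the end.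

On to the energies. Counting starts at the first minimum, with gas-phase electronic energy. The step has to clear a 2.8 kcal/mol barrier. The barrier is that of one initial conformer. The end lies 25.0 kcal/mol below the start, with a return barrier of 27.8 kcal/mol. In one direction, forward or back, the barrier lies near the method's error. Electronic energies contain no zero-point energy, while a hydrogen moves in this step.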